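How much does the barrier of this step differ from one level of theory to the next?

Let us begin with the structures and come to the energies once we know what the step does. Here is the step as drawn: `[H]/[N:4]=[C:9](\N[C:1](=C)[CH2:3][NH2:5])C(C)C>>C=[C:1]1N[C:9]1(C(C)C)[NH2:4].[NH:5]=[CH2:3]`. On the left, C9 carries the doubly bonded nitrogen N4, an isopropyl group and a bridging nitrogen that leads to C1. C1 carries a methylene end and C3. C3 in turn carries the amino nitrogen N5, and N5 holds H5.

Now compare the two sides. Two bonds form, C9-C1 and N4-H5, and two break, C3-C1 and N5-H5. C3-N5 rises to a double bond, and C9-N4 drops to a single bond. C1, C9 and the bridging nitrogen end up in a ring of three atoms, and C3 leaves with N5 as a separate small molecule. At the saddle point, the reacting atoms C9, C1, C3, N5, H5 and N4 form a ring of six atoms.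

The saddle point and the minima on both sides were optimised at B3LYP-D3(BJ)/def2-SVP, and every other level is a single point on those geometries. How high is the barrier there? What do the other levels give on the same structures? And what becomes of the reaction energy?

The level is B3LYP-D3(BJ)/def2-SVP in the gas phase and the energies are given in electronic energy, unless something else is named; a barrier is counted from the minimum at the reactant end of the path. The calculation gives a barrier of 78.6 kcal/mol in electronic energy above the minimum at the reactant end of the path at B3LYP-D3(BJ)/def2-SVP in the gas phase. Taking the dispersion term away leaves a barrier of 79.3 kcal/mol in electronic energy above the minimum at the reactant end of the path at B3LYP/def2-SVP//B3LYP-D3(BJ)/def2-SVP in the gas phase. With the other functional and the other basis set, the result is a barrier of 84.3 kcal/mol in electronic energy above the minimum at the reactant end of the path at ωB97M-V/def2-TZVP//B3LYP-D3(BJ)/def2-SVP in the gas phase.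

Now the two ends of the path. For this pair of minima, we start with a reaction energy in electronic energy between the minima at the two ends of the path at B3LYP-D3(BJ)/def2-SVP in the gas phase that comes to 41.4 kcal/mol. Next in the same order stands a reaction energy in electronic energy between the minima at the two ends of the path at B3LYP/def2-SVP//B3LYP-D3(BJ)/def2-SVP in the gas phase that comes to 38.7 kcal/mol. The remaining entry is a reaction energy in electronic energy between the minima at the two ends of the path at ωB97M-V/def2-TZVP//B3LYP-D3(BJ)/def2-SVP in the gas phase that comes to 39.8 kcal/mol.

Let us go back to the barrier and set each level against the level of the geometry. At B3LYP-D3(BJ)/def2-SVP, in electronic energy, the D3(BJ) dispersion term moves the barrier, counted from the minimum at the reactant end of the path, by 0.7 kcal/mol, which counts as about the same. The last comparison is this one: set against B3LYP-D3(BJ)/def2-SVP, ωB97M-V/def2-TZVP//B3LYP-D3(BJ)/def2-SVP raises the barrier, counted from the minimum at the reactant end of the path, by 5.7 kcal/mol, both in electronic energy in the gas phase.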